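Let us put the step on the board: `c1(C=O)nn(c([c:3]1[O-:1])C)-c1ccccc1.c1c([CH2:8][Br:4])ccc(F)c1>>c1c(F)ccc([CH2:8][O:1][c:3]2c(n(-c3ccccc3)nc2C=O)C)c1.[Br-:4]`. On the left, O1 carries the negative charge and is bonded to C3. C3 sits in the ring between a carbon with a methyl group and a carbon with a formyl group. The ring of the substrate is five-membered, with two adjacent nitrogens, and one of these nitrogens bears a phenyl group. In the fluorobenzyl bromide, C8 is a methylene carbon that bears Br4 and a benzene ring, and the fluorine stands para to C8. Two bonds change on the board: O1-C8 forms and C8-Br4 breaks. As drawn, the step is a halide displacement at carbon by an aryloxide.

What can we say before any numbers? The forecaster reasoned that the charge on O1 would spread into the ring and toward the formyl group. It expected a less reactive oxygen than a simple alkoxide. The forecaster concluded that the barrier should be real. The forecaster argued that an unscreened anion and a good leaving group would help. The forecaster thought the benzene ring would help too, by conjugating with the reacting carbon. The forecaster expected a stretched C8-Br4 bond because benzylic transition states would tend to allow such stretching. The forecaster expected O1-C8 to stay long because the nucleophile would be weak and delocalised.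

Now we turn to the saddle point and ask how long the two bonds are. The computed structure has O1-C8 measuring 2.10 Å and C8-Br4 at 2.42 Å at the saddle point. For the bond to oxygen, the guess of 2.02 Å for O1-C8 turned out 0.08 Å too short. The guess of 2.36 Å for C8-Br4 lay 0.06 Å too short. In the two outer pictures we have a C8-Br4 distance of 1.97 Å at the path's reactant end beside O1-C8 at 1.46 Å at the product end of the path.

Next we want bond orders. Charges and Wiberg bond orders come from GFN2-xTB. The saddle point carries a bond order of 0.27 for O1-C8 in the transition state and a bond order of 0.50 for C8-Br4. Across the reacting carbon we find O1-C8-Br4 at 165° at the saddle. Which partner gives electrons? The substrate has given up charge at the transition state, and the fluorobenzyl bromide has taken up charge at the saddle point.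

What is the barrier? The energies and geometries were produced by a neural network potential, OrbMol v2. Gas-phase electronic energy is meant, counted from the partners' complex, except where stated. The calculation returns a barrier of 11.9 kcal/mol. The blind guess of 11.0 kcal/mol for the barrier lay 0.9 kcal/mol too low. A single initial conformer underlies the barrier. The potential aims to copy ωB97M-V in def2-TZVPD.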